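`CC(=O)[C:6]1=[C:2](F)[C:5](=[O:9])[C:8](=[O:3])[O:10]1`

A fluorine sits on C2 and an acetyl group on C6, and those two carbons are joined by the ring double bond. Next to C2 stands C5, a ring carbonyl carbon with O9 on it. Next to that stands C8, a second carbonyl carbon with O3 on it, and C8 is tied back through the ring oxygen O10 to C6. So the ring has five atoms, and the two carbonyl groups sit side by side. As drawn, the step is `CC(=O)[C:6]1=[C:2](F)[C:5](=[O:9])[C:8](=[O:3])[O:10]1>>CC(=O)[C:6]([C:2](F)=[C:5]=[O:9])=[O:10].[C-:8]#[O+:3]`. As drawn, from left to right, this step is a loss of carbon monoxide from a furan-2,3-dione to an alpha-oxoketene. Two bonds break, O10-C8 and C8-C5, and both of them are at C8, so C8 leaves with O3 as carbon monoxide. On the part that stays, C2-C6 drops to a single bond, C5-C2 rises to a double bond and O10-C6 rises to a double bond; on the part that leaves, C8-O3 rises to a triple bond.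

From these structures the forecaster expected C8-C5 to go first. It reasoned that a single bond between two carbonyl carbons would be weak. The forecaster judged O10-C8 to be the stronger and more polar bond, and it expected that bond to snap only once C8-C5 was substantially broken. The forecaster pictured two stages over one saddle: carbon-carbon cleavage, then carbon-oxygen cleavage. The transition state should sit near the middle of the path, with the carbon-carbon bond largely broken and the carbon-oxygen bond largely intact. The forecaster guessed a value for the barrier from the stability of the departing carbon monoxide.

Now to the calculation. For the energies, unless something else is named, barriers are counted from the minimum at the reactant end of the path and given in electronic energy, in the gas phase, at B3LYP-D3(BJ)/def2-SVP. For the bonds, charges are IAO charges and bond orders are Wiberg bond orders in the IAO basis. Start at C8, with its two ring bonds O10-C8 and C8-C5: at 2% of the stretch of the path in which the bonds change, the electronic energy at B3LYP-D3(BJ)/def2-SVP in the gas phase is 8.1 kcal/mol above the minimum at the reactant end of the path, with O10-C8 at 1.47 Å (bond order 0.88), C8-C5 at 1.61 Å (0.84).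

Which of the two bonds at C8 moves first along the path? The blind forecast that C8-C5 would change before O10-C8 along the path does not hold: along the path O10-C8 changes before C8-C5. In the calculation, O10-C8 is half changed at 22% of the stretch of the path in which the bonds change, while C8-C5 is half changed at 45% of that stretch. The blind forecast that the path would run in two stages does not hold: the path has a single stage.

Where does the transition state lie? 55% of the stretch of the path in which the bonds change lies before the transition state. O10-C8 is further along than C8-C5 at the transition state. Turning to how far the breaking has come, the blind forecast that the transition state would be central does not hold: at the transition state the two breaking bonds stand, on average, at 74% of their change in bond order; under 40% counts as early and over 60% as late, so it is late; the per cent of the stretch measures something else, the place on the way.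

How high is the climb? The climb comes out as a 31.7 kcal/mol barrier in electronic energy above the minimum at the reactant end of the path at ωB97M-V/def2-TZVP//B3LYP-D3(BJ)/def2-SVP in the gas phase. The path itself shows a 33.2 kcal/mol barrier in electronic energy above the minimum at the reactant end of the path at B3LYP-D3(BJ)/def2-SVP in the gas phase. The blind forecast of 30.0 kcal/mol for the barrier in electronic energy above the minimum at the reactant end of the path at B3LYP-D3(BJ)/def2-SVP in the gas phase was 3.2 kcal/mol too low.

For O10-C8 and C8-C5 at the top of the climb, at 55% of the stretch of the path in which the bonds change, the electronic energy at B3LYP-D3(BJ)/def2-SVP in the gas phase is 33.2 kcal/mol above the minimum at the reactant end of the path, with O10-C8 at 2.20 Å (bond order 0.17), C8-C5 at 2.13 Å (0.32). From the point at 55% of that stretch the energy has 7.0 kcal/mol yet to fall to the minimum at the product end of the path. The calculation gives a reaction energy that comes to 26.2 kcal/mol in electronic energy between the minima at the two ends of the path at B3LYP-D3(BJ)/def2-SVP in the gas phase.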